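Notes on one step and one blind forecast.

The forecaster saw the drawn structures, the bonds that change, the level, the medium and what was asked; it saw no number of the calculation. The step as drawn: `CC(=O)OC[C:1]1=[CH:6][CH:3]=[CH:4][S:2][C:8]1(C)C>>CC(=O)OC[C:1](/[CH:6]=[CH:3]\[CH:4]=[S:2])=[C:8](C)C`. The step drawn here, read from left to right, is a six-electron ring opening of a 2H-thiopyran, in which the bond from sulfur to the saturated ring carbon breaks, to an open-chain thiocarbonyl compound with a cis middle double bond.

Reading the drawing. The reactant is a six-membered ring with one sulfur atom in it. C8 is the saturated ring carbon and carries two methyl groups. C1, next to it, carries the acetoxymethyl group, an ester on a methylene spacer. S2-C8 breaks. C1-C6 and C3-C4 each drop to a single bond. S2-C4 rises to a double bond, C8-C1 rises to a double bond, and C6-C3 rises to a double bond. Nothing adds or leaves, so the product holds the same atoms as the reactant.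

From the structures alone, the closed ring should be the comfortable side of this step. The forecaster reasoned that a thiocarbonyl group would bring only a weak pi bond and that the reverse closure would run downhill. It concluded that the opening should cost energy by a fair margin, so the transition state should lie toward the product side and be late. The forecaster expected the two methyl groups on C8 to help, since C8 would be a tertiary breaking carbon and the product would gain a tetrasubstituted alkene. It thought the long, polarizable bond to sulfur would stretch easily. It judged that the acetoxymethyl group on C1 would scarcely touch the electronic picture. The forecaster argued that the poor thiocarbonyl would still hold the barrier up. From that balance it guessed a figure for the barrier. The forecaster reasoned that S2-C8 would start long and would end very far apart in the open chain. It expected a late transition state to have that bond well stretched and guessed a length for it.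

Now the calculation, starting with the shape of the path. The path has a single stage, and the transition state carries a single imaginary frequency of 203i cm-1.

What does the step cost? Convention for everything below: the level is PBE0-D3(BJ)/def2-TZVP//B3LYP-D3(BJ)/def2-SVP in the gas phase, the energies are given in electronic energy and a barrier is counted from the minimum at the reactant end of the path, unless something else is named. Start with the energy balance of the opening, where the calculation has a reaction energy of 24.8 kcal/mol between the minima at the two ends of the path, in electronic energy at PBE0-D3(BJ)/def2-TZVP//B3LYP-D3(BJ)/def2-SVP in the gas phase. How high is the climb? It comes out as a 28.2 kcal/mol barrier above the minimum at the reactant end of the path, in electronic energy at PBE0-D3(BJ)/def2-TZVP//B3LYP-D3(BJ)/def2-SVP in the gas phase. The blind forecast of 31.0 kcal/mol for the barrier in electronic energy above the minimum at the reactant end of the path at PBE0-D3(BJ)/def2-TZVP//B3LYP-D3(BJ)/def2-SVP in the gas phase came out 2.8 kcal/mol too high.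

Then the bond that breaks. How far does it stretch? The optimised geometries have S2-C8 at 1.86 Å at the reactant end of the path, and then S2-C8 at 2.68 Å at the transition state. The forecast of 2.50 Å for S2-C8 came out 0.18 Å too short.

For how far the changes have come, bond orders are Wiberg bond orders in the IAO basis and charges are IAO charges, at B3LYP-D3(BJ)/def2-SVP. Take the charges on the two atoms of the breaking bond. The path starts from S2 with a charge of 0.17 e at the reactant end of the path and goes to S2 with a charge of -0.09 e at the transition state. The other atom has C8 with a charge of -0.01 e at the reactant end of the path, then C8 with a charge of 0.13 e at the transition state.

Now the bond orders. The calculation shows S2-C8 with a bond order of 0.25, and S2-C8 has covered 76% of the way to its product bond order. Around the ring the transition state has S2-C4 with a bond order of 1.57, C8-C1 with a bond order of 1.46 and C6-C3 with a bond order of 1.47. Alongside them stand C1-C6 with a bond order of 1.30 and C3-C4 with a bond order of 1.35. As to where the transition state lies on the path, the blind forecast that the transition state would be late holds: the saddle point is late.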